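`CCC/[CH:2]=[CH:1]/[CH2:9][O:4][CH:6]=[CH2:3]`

A propyl chain sits on C2 of the reactant, `CCC/[CH:2]=[CH:1]/[CH2:9][O:4][CH:6]=[CH2:3]`, and C2 is doubly bonded to C1; the product is `CCC[C@@H:2]([CH2:3][CH:6]=[O:4])[CH:1]=[CH2:9]`. As drawn, from left to right, this step is a Claisen-type [3,3]-sigmatropic rearrangement of an allyl vinyl or allyl aryl ether, sulfide or amine. In the reactant, O4 links the methylene carbon C9, which stands on C1, to C6, and C6 carries the methylene end C3 through a double bond. The propyl chain and C9 are drawn trans across C1-C2. The product is an aldehyde with one stereocentre, C2, which bears the propyl chain, a hydrogen, C1 and C3. The new bond is C3-C2, and O4-C9 is gone. C6-O4 rises to a double bond, giving the aldehyde group at C6, and C9-C1 rises to a double bond, giving a vinyl group on C2. C3-C6 drops to a single bond, and C1-C2 drops to a single bond.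

Each reaction energy is taken between the reactant and the product, each at its lowest located minimum; the two levels differ in how the energy is computed, not in the structures: the geometries are those of B3LYP-D3(BJ)/def2-SVP; electronic energies in the gas phase are used throughout. From M06-2X/def2-TZVP to ωB97M-V/def2-TZVP this step's reaction energy goes from -12.6 kcal/mol to -15.5 kcal/mol, a shift of -2.9 kcal/mol. For this class (2,197 counted steps), the shift has a median of -2.6 kcal/mol, eight of ten from -3.4 kcal/mol to -1.4 kcal/mol; this step is among those counted and lies inside that span. With a further step of this class in hand, take 2.6 kcal/mol off the value at M06-2X/def2-TZVP, and the result estimates that step's reaction energy at ωB97M-V/def2-TZVP, with a margin of 1.2 kcal/mol, that span's farthest reach from its median; it is the shift's spread that the margin measures: how near either level comes to the true value is another matter. Worked on this step, -12.6 kcal/mol less 2.6 kcal/mol makes -15.2 kcal/mol; at ωB97M-V/def2-TZVP the calculation gives -15.5 kcal/mol; the difference, 0.3 kcal/mol, is inside the margin.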